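What does the drawing hold? `C/[C:4]([CH3:1])=[C:3](\Cl)[CH:9]=[O:8]>>C[C:4](=[CH2:1])/[C:3](Cl)=[CH:9]\[OH:8]`. On the left, C4 carries two methyl groups; one of them is C1, with H1 among its hydrogens. C3, joined to C4 by the double bond, carries a chlorine and the aldehyde carbon C9, which ends in O8. On the right, the former H1 stands on O8.

What has to change between the two sides? H1-C1 breaks and H1-O8 forms. C1-C4 rises to a double bond, C4-C3 drops to a single bond, C3-C9 rises to a double bond, and C9-O8 drops to a single bond. The step drawn here, read from left to right, is a [1,5] sigmatropic shift of hydrogen from a methyl group, cis to the carbonyl group, to the oxygen of an enone or enal, giving a dienol.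

What should that cost, judged from the structures alone? The forecaster reasoned that the price would lie in stretching a carbon-hydrogen bond of the methyl group, mistaking that bond for a strong, unactivated one when it is in fact allylic. It reasoned that the carbonyl oxygen would be only weakly basic. It expected the chlorine on C3 to ease the developing negative character near oxygen slightly, and it expected the second methyl on C4 to have a minor effect. And where should the step end? The forecaster reasoned that the carbonyl double bond would be stronger than the carbon-carbon double bond replacing it. It judged that the new oxygen-hydrogen bond would only partly compensate. It expected the extended diene of the product to narrow the gap and to leave the step uphill.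

Before any figure can mean something, what must be fixed? The kind of energy, the zero, the level and the medium. Unless something else is named, barriers are counted from the reactant at its lowest located minimum and given in electronic energy, in the gas phase, at ωB97M-V/def2-TZVP//B3LYP-D3(BJ)/def2-SVP.

So how high is the climb? The calculation finds a barrier that comes to 31.0 kcal/mol in electronic energy above the reactant at its lowest located minimum at ωB97M-V/def2-TZVP//B3LYP-D3(BJ)/def2-SVP in the gas phase. As to that height, the blind forecast of 36.0 kcal/mol for the barrier in electronic energy above the reactant at its lowest located minimum at ωB97M-V/def2-TZVP//B3LYP-D3(BJ)/def2-SVP in the gas phase came out 5.0 kcal/mol too high.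

Does the figure depend on where the count starts? The path has a minimum of its own at the reactant end. Counted from there, the step has a barrier that comes to 31.0 kcal/mol in electronic energy above the minimum at the reactant end of the path at ωB97M-V/def2-TZVP//B3LYP-D3(BJ)/def2-SVP in the gas phase.

Does the height depend on the method, with the structures held fixed? With the saddle point and the minima on both sides kept as optimised at B3LYP-D3(BJ)/def2-SVP, the barrier in electronic energy above the reactant at its lowest located minimum in the gas phase comes to 28.7 kcal/mol at B3LYP-D3(BJ)/def2-SVP, 32.5 kcal/mol at B3LYP/6-31G(d), 29.4 kcal/mol at B3LYP-D3(BJ)/def2-TZVP, 30.6 kcal/mol at M06-2X/def2-TZVP and 31.0 kcal/mol at ωB97M-V/def2-TZVP. How does each of these stand against the level of the geometry? With B3LYP-D3(BJ)/def2-SVP as the reference, B3LYP/6-31G(d)//B3LYP-D3(BJ)/def2-SVP gives a barrier, counted from the reactant at its lowest located minimum, that is 3.8 kcal/mol higher, in electronic energy in the gas phase. Beside that stands a second case: with B3LYP-D3(BJ)/def2-SVP as the reference, B3LYP-D3(BJ)/def2-TZVP//B3LYP-D3(BJ)/def2-SVP moves the barrier, counted from the reactant at its lowest located minimum, by no more than 0.7 kcal/mol, in electronic energy in the gas phase: the two values count as about the same. The third case reads differently again: with B3LYP-D3(BJ)/def2-SVP as the reference, M06-2X/def2-TZVP//B3LYP-D3(BJ)/def2-SVP gives a barrier, counted from the reactant at its lowest located minimum, that is 1.9 kcal/mol higher, in electronic energy in the gas phase.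

One question remains: where does the step lead? The dienol comes with a 10.4 kcal/mol reaction energy in electronic energy between the reactant and the product, each at its lowest located minimum at ωB97M-V/def2-TZVP//B3LYP-D3(BJ)/def2-SVP in the gas phase. The path has a 10.5 kcal/mol reaction energy in electronic energy between the minima at the two ends of the path at ωB97M-V/def2-TZVP//B3LYP-D3(BJ)/def2-SVP in the gas phase. It also has a 12.3 kcal/mol reaction energy in electronic energy between the minima at the two ends of the path at B3LYP-D3(BJ)/def2-SVP in the gas phase. The blind forecast of 12.0 kcal/mol for the reaction energy in electronic energy between the reactant and the product, each at its lowest located minimum at ωB97M-V/def2-TZVP//B3LYP-D3(BJ)/def2-SVP in the gas phase came out 1.6 kcal/mol too high, which counts as a hit.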